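`C[c:9]1[n:5][n:7][cH:1][n:6][n:4]1.COC(OC)[CH:11]=[CH2:10]`

C9-C10 and C1-C11 are the two bonds to be made in `C[c:9]1[n:5][n:7][cH:1][n:6][n:4]1.COC(OC)[CH:11]=[CH2:10]>>COC(OC)[C@@H:11]1[C@H:1]2[N:7]=[N:5][C@:9](C)([N:4]=[N:6]2)[CH2:10]1`. As drawn, from left to right, this step is a Diels-Alder reaction of an azine with an alkene.

Which molecules meet? The azine is a six-membered ring of four nitrogens and two carbons, running C9, N5, N7, C1, N6, N4 and back to C9. C9 carries a methyl group and C1 carries a hydrogen. The alkene has C10 as a methylene end, and C11 carries one hydrogen and a carbon with two methoxy groups.

What is new on the product side? C9-C10 forms between the methyl-bearing ring carbon and the methylene end, and C1-C11 forms between the other ring carbon and the substituted alkene carbon. The product is a bicycle with C1 and C9 as bridgeheads, linked by three bridges of two atoms each: N7 and N5, N6 and N4, C11 and C10.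

What is gone? No pair of bonded atoms comes apart. C10-C11 drops to a single bond. C9-N4, C9-N5, N6-C1 and N7-C1 each drop to a single bond, while N4-N6 and N5-N7 each rise to a double bond.

What surrounds each reacting atom in the product? C9 is bound to N4, N5, C10 and its methyl carbon; C1 to N6, N7, C11 and its hydrogen; C11 to C1, C10, its hydrogen and the carbon with two methoxy groups; C10 to C9, C11 and two hydrogens.

Reaction energies are differences between the separate, relaxed molecules of the two sides; both levels are run on one set of geometries, from B3LYP-D3(BJ)/def2-SVP; the energies are electronic, in the gas phase. The reaction energy of this step is -27.4 kcal/mol at M06-2X/def2-TZVP, -29.9 kcal/mol at ωB97M-V/def2-TZVP; that is a shift of -2.5 kcal/mol. Over 586 counted steps of this class, the shift has a median of -3.1 kcal/mol, eight of ten from -3.7 kcal/mol to -2.6 kcal/mol; this step is among those counted and lies over that span. For a further step of this class, take 3.1 kcal/mol off its reaction energy at M06-2X/def2-TZVP to estimate the one at ωB97M-V/def2-TZVP, give or take 0.6 kcal/mol, as far as that span reaches from the median; the margin is on the shift between the two levels alone, not on how accurate either level is. Applied to this step, the rule turns -27.4 kcal/mol into -30.5 kcal/mol (less 3.1 kcal/mol), where ωB97M-V/def2-TZVP gives -29.9 kcal/mol, a gap of 0.6 kcal/mol, inside the margin; a step beyond the span's end nearer the median can still lie inside the margin, which is the span's longer side.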